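Let us put the two partners on the board and read them as drawn. On one side we have `C[C:3]#[N+:4][O-:2]`. C3 carries a methyl group and is triple-bonded to N4, and N4 carries O2, which has nothing further on it. N4 has a formal positive charge and O2 a formal negative one. On the other side we have `COC(=O)[C:6](Cl)=[CH2:9]`. C6 bears a chlorine and the ester group, and it is double-bonded to C9, a bare methylene end.

The ends that must bond are C3 and O2 on one side, C6 and C9 on the other, and they can pair in two ways. One path forms C3-C6 and O2-C9, and we call it the substituted carbon at carbon path: `C[C:3]#[N+:4][O-:2].COC(=O)[C:6](Cl)=[CH2:9]>>COC(=O)[C@:6]1(Cl)[C:3](C)=[N:4][O:2][CH2:9]1`. The other forms C3-C9 and O2-C6, and we call it the substituted carbon at oxygen path: `C[C:3]#[N+:4][O-:2].COC(=O)[C:6](Cl)=[CH2:9]>>COC(=O)[C@@:6]1(Cl)[O:2][N:4]=[C:3](C)[CH2:9]1`. On either path two bonds form, C3-N4 drops to a double bond and C6-C9 drops to a single bond. Each product is a five-membered ring holding C3, N4, O2, C6 and C9. In `COC(=O)[C@@:6]1(Cl)[CH2:9][O:2][N:4]=[C:3]1C` C6 stands next to C3 with its methyl group, and C9 stands next to O2. In `COC(=O)[C@:6]1(Cl)[CH2:9][C:3](C)=[N:4][O:2]1` C6 stands next to O2, and C9 stands next to C3.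

What would one guess from these structures alone? The forecaster reasoned that O2 would approach C6 at little cost because it would come as a single atom without substituents. It reasoned that C3 would press its methyl group against the chlorine and the ester group on C6. The forecaster thought that pairing C3 with the open methylene end C9 would be comfortable. The forecaster argued that the chlorine and the ester group would polarize the alkene and put the largest acceptor coefficient on C9. It expected C3 to engage that orbital best, and it expected O2 to go to C6 as the more nucleophilic end, but this orbital argument is mistaken: a nitrile oxide's nucleophilic oxygen is the better match for the acceptor orbital at C9. On that mistaken premise, the forecaster judged that both effects would point the same way. The forecaster expected that the substituted carbon at oxygen path would have the lower barrier.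

Energies from here on follow one convention: barriers are counted from the separated molecules; unless something else is named they are given in electronic energy, in the gas phase, at ωB97M-V/def2-TZVP//B3LYP-D3(BJ)/def2-SVP. On the two barrier heights: the blind forecast that the substituted carbon at oxygen path would have the lower barrier does not hold: the barrier in electronic energy above the separated molecules at ωB97M-V/def2-TZVP//B3LYP-D3(BJ)/def2-SVP in the gas phase on the substituted carbon at oxygen path, 11.3 kcal/mol, and that on the substituted carbon at carbon path, 11.8 kcal/mol, are about the same.

Let us walk each path up to its saddle point and ask where the atoms stand. On each path the reacting atoms form a ring of five atoms at the transition state, with the ester carbonyl group s-cis to the C6-C9 double bond in both. What we want from each is the length of the two new bonds and how far each has come. One convention for that second question: bond orders are Wiberg bond orders in the IAO basis, at B3LYP-D3(BJ)/def2-SVP.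

Take the substituted carbon at carbon path, with C3-C6 and O2-C9 as the bonds to watch. Its saddle point has lengths of 2.24 Å for C3-C6 and 2.11 Å for O2-C9 at the transition state of the substituted carbon at carbon path. C3-C6 has covered 28% of the way to its product bond order, and O2-C9 has covered 34% of the way to its product bond order.

Now we turn to the substituted carbon at oxygen path, where the bonds to watch are C3-C9 and O2-C6. The optimised structure has lengths of 2.11 Å for C3-C9 and 2.46 Å for O2-C6 at the transition state of the substituted carbon at oxygen path. C3-C9 has covered 34% of the way to its product bond order, and O2-C6 has covered 16% of the way to its product bond order. Does one bond stand out on this path? C3-C9 is further along than O2-C6 at the transition state of the substituted carbon at oxygen path.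

Where do the two saddle points stand on the way to the products? The transition state is early in both paths.

What do the barriers of the two paths look like side by side? The barrier in electronic energy above the separated molecules at ωB97M-V/def2-TZVP//B3LYP-D3(BJ)/def2-SVP in the gas phase of the substituted carbon at carbon path and that of the substituted carbon at oxygen path lie 0.5 kcal/mol apart, which counts as about the same. The substituted carbon at oxygen path and the substituted carbon at carbon path lie too close to name a winner.

A second pair of barriers belongs on the board, from the level that gave the geometries. The barrier in electronic energy above the separated molecules at B3LYP-D3(BJ)/def2-SVP in the gas phase on the substituted carbon at carbon path, 7.5 kcal/mol, is higher than that on the substituted carbon at oxygen path, 6.3 kcal/mol.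

Then come the products, the two rings themselves. The reaction energy in electronic energy between the separate, relaxed molecules of the two sides at ωB97M-V/def2-TZVP//B3LYP-D3(BJ)/def2-SVP in the gas phase on the substituted carbon at oxygen path, -49.8 kcal/mol, is lower than that on the substituted carbon at carbon path, -45.4 kcal/mol.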